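`N#C[C:5]([CH:8]=[CH2:3])=[CH2:2].C1CC1[CH:1]=[O:9]`

The question is how high the barrier stands for each group on C5 when a substituted butadiene meets `[O:9]=[CH:1]C1CC1`, and which other quantity goes along with it.

Every member has a chain of four carbons, C2, C5, C8 and C3, with methylene ends at C2 and C3. The varied group sits on C5, which stands next to the reacting end C2 and next to C8, while C8 stands next to the other reacting end, C3. The partner is the same each time: its aldehyde carbon C1 bears a three-membered carbon ring and a double bond to O9. For the cyano member the reaction is drawn as `N#C[C:5]([CH:8]=[CH2:3])=[CH2:2].C1CC1[CH:1]=[O:9]>>N#C[C:5]1=[CH:8][CH2:3][C@@H:1](C2CC2)[O:9][CH2:2]1`. In every member C3-C1 forms and C2-O9 forms. C1-O9, C3-C8 and C5-C2 each drop to a single bond, and C8-C5 rises to a double bond. The reacting atoms form a ring of six atoms at the transition state. A product such as `N#C[C:5]1=[CH:8][CH2:3][C@@H:1](C2CC2)[O:9][CH2:2]1` carries a six-membered ring that holds O9, with the varied group on the ring double bond.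

The group on C5 is cyano, bromo, methyl, formyl, chloro, trifluoromethyl or fluoro. The bromo, chloro and fluoro members put a halogen atom directly on C5, and the other four put a carbon atom there. Of those four, the cyano and formyl groups bear a multiple bond at that carbon, the trifluoromethyl group carries three fluorine atoms and the methyl group carries three hydrogen atoms.

The forecaster reasoned that the diene would supply the electrons to the aldehyde. It reasoned that the inductive pull of the group on C5 would count most, with a stronger pull giving a higher barrier. The methyl group should give the lowest barrier as the one net donor. The forecaster expected bromo just below chloro and fluoro above both. The forecaster thought that the trifluoromethyl group would come next. The formyl and cyano groups should drain the diene most, and the forecaster judged that cyano would stand highest.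

Now the barriers. The level is ωB97M-V/def2-TZVP//B3LYP-D3(BJ)/def2-SVP in the gas phase and the energies are given in electronic energy, unless something else is named; a barrier is counted from the separated molecules. The blind forecast that the barriers would rise in the order the methyl member, the bromo member, the chloro member, the fluoro member, the trifluoromethyl member, the formyl member and the cyano member does not hold: in rising order of the barrier in electronic energy above the separated molecules at ωB97M-V/def2-TZVP//B3LYP-D3(BJ)/def2-SVP in the gas phase: the formyl member, 25.5 kcal/mol; the trifluoromethyl member, 27.8 kcal/mol, and the cyano member, 28.4 kcal/mol, about the same; the bromo member, 30.8 kcal/mol, and the chloro member, 31.3 kcal/mol, and the methyl member, 31.6 kcal/mol, about the same; the fluoro member, 33.5 kcal/mol. The spread comes to a range of 8.0 kcal/mol between the lowest and the highest value of the barrier in electronic energy above the separated molecules at ωB97M-V/def2-TZVP//B3LYP-D3(BJ)/def2-SVP in the gas phase in the series.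

Does the length of C2-O9 at the transition state go along with the barrier? In rising order of the length of C2-O9 at the transition state: the cyano member, 1.89 Å, and the formyl member, 1.89 Å, about the same; the trifluoromethyl member, 1.93 Å; the bromo member, 1.97 Å, and the chloro member, 1.97 Å, and the fluoro member, 1.99 Å, and the methyl member, 2.00 Å, about the same. Among the seven members, in every pair that differs in both, the lower barrier in electronic energy above the separated molecules at ωB97M-V/def2-TZVP//B3LYP-D3(BJ)/def2-SVP in the gas phase goes with the shorter C2-O9 distance at the transition state; in four further pairs the barrier differs though that distance does not.

Now the charge on C2. The bond orders are of Wiberg's kind, in the IAO basis and the charges are IAO charges, at B3LYP-D3(BJ)/def2-SVP. At this atom the calculation places C2 with a charge of -0.09 e at the transition state of the cyano member, C2 with a charge of -0.10 e at the transition state of the formyl member and C2 with a charge of -0.11 e at the transition state of the trifluoromethyl member. Next stand C2 with a charge of -0.12 e at the transition state of the bromo member and C2 with a charge of -0.13 e at the transition state of the methyl member. Then come C2 with a charge of -0.13 e at the transition state of the chloro member and C2 with a charge of -0.16 e at the transition state of the fluoro member. Does this charge go along with the barrier? Among the seven members, in every pair that differs in both, the lower barrier in electronic energy above the separated molecules at ωB97M-V/def2-TZVP//B3LYP-D3(BJ)/def2-SVP in the gas phase goes with the less negative charge on C2 at the transition state; in six further pairs the barrier differs though that charge does not.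

Now the two forming bonds. The transition state is central in all seven members. C3-C1 and C2-O9 are about equally far along at the transition state of the trifluoromethyl member, with a synchronicity of 0.99 at the transition state of the trifluoromethyl member. C3-C1 and C2-O9 are about equally far along at the transition state of the chloro member, with a synchronicity of 0.95 at the transition state of the chloro member. At the transition state of the bromo member, C3-C1 and C2-O9 are about equally far along, with a synchronicity of 0.95 at the transition state of the bromo member. The optimised structures also give a synchronicity of 0.92 at the transition state of the cyano member and a synchronicity of 0.93 at the transition state of the formyl member. Beside these stand a synchronicity of 0.92 at the transition state of the methyl member and a synchronicity of 0.92 at the transition state of the fluoro member. The two forming bonds have made 43% of their change in bond order on average at the transition state of the fluoro member, and the two forming bonds have made 41% of their change in bond order on average at the transition state of the cyano member.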